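`C[Si](C)(C)[C:8]1=[CH:5][C@@:10]2(C)[N:9]=[N:11][C@@H:7]1[N:6]=[N:3]2`

C10-N3 and N6-C7 are the bonds that have to break in `C[Si](C)(C)[C:8]1=[CH:5][C@@:10]2(C)[N:9]=[N:11][C@@H:7]1[N:6]=[N:3]2>>C[Si](C)(C)[c:8]1[cH:7][n:11][n:9][c:10](C)[cH:5]1.[N:6]#[N:3]`, and every bond on the product side joins two atoms already bonded in the reactant. The step drawn here, read from left to right, is a retro-Diels-Alder loss of dinitrogen from the bicyclic adduct of an azine and an alkyne.

The reactant, `C[Si](C)(C)[C:8]1=[CH:5][C@:10]2(C)[N:3]=[N:6][C@H:7]1[N:11]=[N:9]2`, is a bicyclic molecule with eight ring atoms: three bridges of two atoms each join C10 and C7, namely C5 and C8, N9 and N11, and N3 and N6. Each bridge is drawn with a double bond. The product side holds two molecules, the pyridazine `C[c:10]1[cH:5][c:8]([Si](C)(C)C)[cH:7][n:11][n:9]1` and dinitrogen `[N:6]#[N:3]`. The bridge of N3 and N6 leaves whole: with C10-N3 and N6-C7 gone it stands free, and N3-N6, drawn double in the reactant, is drawn triple in dinitrogen. The other two bridges remain joined through C10 and C7 and make up the six-membered ring of the pyridazine, where N9 and N11 are the adjacent ring nitrogens. In that ring C10-N9, C10-C5, C7-N11 and C7-C8, each drawn single in the reactant, gain double-bond character. N11-N9 is drawn double in the reactant and as a ring bond of the pyridazine on the product side. C10 carries a methyl group and C7 a hydrogen atom. The trimethylsilyl group stands on C8, the ring neighbour of C7.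

The class is one in which one molecule becomes two; everything here is at B3LYP-D3(BJ)/def2-SVP in the gas phase, the geometries and harmonic frequencies too; both reaction energies are taken between the separate, relaxed molecules of the two sides, the reactant side's energy being taken off the product side's; each species counts as an ideal gas at 1 atm, 298.15 K. This step's reaction energy: -56.2 kcal/mol in electronic energy, -69.7 kcal/mol in free energy; the correction is -13.5 kcal/mol. The entropy term alone comes to -12.7 kcal/mol: two molecules move and turn freely where one did, and what was vibration is now free motion; the rest of the correction, -0.8 kcal/mol, is zero-point energy and thermal enthalpy. Whatever the class, over 8,144 computed steps in which one molecule becomes two, the largest with 24 non-hydrogen atoms, -15.1 kcal/mol is the median correction, and from -17.1 kcal/mol to -13.3 kcal/mol lie four in five; where no class is known, take 15.1 kcal/mol off the electronic reaction energy and keep a margin of 2.0 kcal/mol. That margin comes from the steps counted, most of which lose a small molecule, and does not hold for every class: many steps that split a molecule take off about 18 kcal/mol. Narrowed to this class (44 counted steps) the median correction is -13.4 kcal/mol and four in five fall between -14.2 kcal/mol and -13.1 kcal/mol; the step told here stands inside that range. Knowing the class sharpens the estimate: take 13.4 kcal/mol off the electronic reaction energy of a further step to reach the one in free energy, margin 0.8 kcal/mol, as far as that range reaches from the median; a margin here is on the correction alone, not on the reaction energy's own accuracy. The coarser rule, worked on this step, gives -71.3 kcal/mol where the calculation has -69.7 kcal/mol: 1.6 kcal/mol apart, inside the coarser rule's margin of 2.0 kcal/mol. The class's rule, worked likewise: -56.2 kcal/mol less 13.4 kcal/mol gives -69.6 kcal/mol, 0.1 kcal/mol from the computed -69.7 kcal/mol, inside the class's margin of 0.8 kcal/mol; the nearer estimate is the class's.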